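`CC(=O)/[CH:6]=[N+:7](/C)[O-:8].COC(=O)[CH:4]=[CH2:9]`

C6-C9 and O8-C4 are the two bonds to be made, in `CC(=O)/[CH:6]=[N+:7](/C)[O-:8].COC(=O)[CH:4]=[CH2:9]>>COC(=O)[C@H:4]1[O:8][N:7](C)[C@@H:6](C(C)=O)[CH2:9]1`. As drawn, from left to right, this step is a 1,3-dipolar cycloaddition of a nitrone to an alkene. The nitrone `CC(=O)/[CH:6]=[N+:7](/C)[O-:8]` has C6 doubly bonded to N7, and C6 carries one hydrogen and an acetyl group. N7 carries a methyl group and a formal positive charge, and it is singly bonded to O8, which carries a formal negative charge. The alkene `COC(=O)[CH:4]=[CH2:9]` is methyl acrylate: C4 carries one hydrogen and the methyl ester group, and C9 is the unsubstituted methylene end of the double bond. C6-N7 drops to a single bond. C9-C4 drops to a single bond. At the saddle point the reacting atoms form a ring of five atoms, and the transition state is exo. The product `COC(=O)[C@H:4]1[O:8][N:7](C)[C@@H:6](C(C)=O)[CH2:9]1` holds a new five-membered ring, closed through the two new bonds, and the formal charges on N7 and O8 are gone. C4 now bears O8 and the ester group, C6 bears C9 and the acetyl group, and C9 is a ring methylene. Measured from the separated molecules, the two barriers share one level, B3LYP-D3(BJ)/def2-SVP, which also gave geometries and harmonic frequencies; each gas counts as ideal, 1 atm, 298.15 K; in this class two molecules meet at the saddle point. A Gibbs free energy of activation adds to the electronic barrier the changes in zero-point energy, thermal enthalpy and, times minus the temperature, entropy. In electronic energy the barrier is 4.4 kcal/mol, in free energy 18.9 kcal/mol: this step's correction comes to +14.5 kcal/mol. The entropy term alone comes to +13.8 kcal/mol: at the saddle point two molecules move as one unit, and free motion has turned into vibration. Among 318 steps of this class the correction runs from +13.6 kcal/mol to +15.5 kcal/mol in four cases of five, with +14.6 kcal/mol as its median; the step told here lies inside that range. A margin of 1.0 kcal/mol around the electronic barrier plus 14.6 kcal/mol took in at least four in five of these steps: keep it for a further step. For this step the sum is 19.0 kcal/mol, the computed barrier 18.9 kcal/mol: a gap of 0.1 kcal/mol, inside the margin.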